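Which bonds have to be made and broken in `C[S:7]C1CC1.Clc1ccc([C:9](=[O:6])[O:1][OH:8])cc1>>C[S@:7](C1CC1)=[O:8].Clc1ccc([C:9]([OH:6])=[O:1])cc1`, and how far can I trust a barrier for it?

Two bonds have to be made, S7-O8 and H8-O6, and two have to be broken, O8-H8 and O8-O1, while O1-C9 rises to a double bond and C9-O6 drops to a single bond. As drawn, from left to right, this step is an oxidation of a sulfide or thiophene at sulfur by a peracid.

Take the sulfide, `C[S:7]C1CC1`, on its own. S7 carries two carbon groups, a methyl group and a cyclopropyl group, whose ring has three carbons. S7 is the reacting atom of this molecule, and its two carbon-sulfur bonds stay as drawn. The peracid, `[O:6]=[C:9]([O:1][OH:8])c1ccc(Cl)cc1`, has a benzene ring with a chlorine para to C9. C9 carries that ring, a double bond to O6 and a single bond to O1. O1 is joined to O8, and O8 bears H8, the hydrogen that changes its place. O8 is therefore bonded to two atoms, O1 and H8, and it is the oxygen that S7 receives. Now read along the chain O6, C9, O1, O8, H8: each link in it changes, and H8-O6 is the new bond that joins the two ends of the chain. The benzene ring and its chlorine take no part in these changes.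

In the sulfoxide, `C[S@@:7](=[O:8])C1CC1`, S7 bears O8, drawn as a double bond beside the methyl and cyclopropyl groups, with a defined configuration at sulfur. In the carboxylic acid, `[O:1]=[C:9]([OH:6])c1ccc(Cl)cc1`, O6 now bears the former H8 and O1 is the carbonyl oxygen on C9.

Electronic energies in the gas phase, barriers from the complex of the two partners; both levels on geometries from B3LYP-D3(BJ)/def2-SVP. The two molecules first bind to a complex that lies 10.3 kcal/mol below them at B3LYP-D3(BJ)/def2-SVP; from the separated molecules the saddle point stands at 0.4 kcal/mol: the barriers here count from the complex, where the climb starts. The depth of the complex is no sharp number here: in a double-zeta basis close partners borrow each other's basis functions, and that lowers both the complex and the transition state by a few kcal/mol against the separated molecules. +7.4 kcal/mol: by so much this step's barrier moves from B3LYP-D3(BJ)/def2-SVP, 10.7 kcal/mol, to ωB97M-V/def2-TZVP, 18.1 kcal/mol. Over 75 steps of the class, computed alike, that change has a median of +6.7 kcal/mol; its middle eight tenths run from +6.0 kcal/mol to +8.0 kcal/mol: this step lies inside that span. Add the class's median to a barrier at B3LYP-D3(BJ)/def2-SVP: in eight of ten or more of these steps the sum lay within 1.3 kcal/mol of the barrier at ωB97M-V/def2-TZVP; on a next step of the class allow for as much. This step's own sum, 17.4 kcal/mol, misses its barrier at ωB97M-V/def2-TZVP by 0.7 kcal/mol: within the allowance; with nothing added the two barriers lie 7.4 kcal/mol apart; this step is one of the 75 steps counted.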